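`C/[C:4](=[CH:6]/[CH:2]=[N:8]/c1ccco1)[O:1][SiH:5](C)C`

What sits at the reacting atoms? You can start at silicon: Si5 carries a hydrogen and two methyl groups, and its fourth bond runs to O1. At the other end of the molecule, N8 bears a furan ring, attached through a ring carbon next to the ring oxygen. A methyl group sits on C4, and C6 and C2 each carry one hydrogen. Here is the step as drawn: `C/[C:4](=[CH:6]/[CH:2]=[N:8]/c1ccco1)[O:1][SiH:5](C)C>>C[C:4](/[CH:6]=[CH:2]\[N:8](c1ccco1)[SiH:5](C)C)=[O:1]`. The step drawn here, read from left to right, is a 1,5-shift of a silyl group from oxygen to nitrogen.

What is the molecule on the left? It is an open chain that runs O1, C4, C6, C2, N8, five atoms in a row. It has a carbon-carbon double bond between C4 and C6 and a carbon-nitrogen double bond between C2 and N8. O1 stands between C4 and Si5. And the molecule on the right? It is an open-chain ketone: O1 is now a carbonyl oxygen on C4, and N8 holds both the furan ring and the silyl group. Which bond is new on the product side? N8-Si5 forms. Which one is gone? O1-Si5 breaks. And between those two ends, what do you read off the drawing? C4-O1 rises to a double bond, C6-C4 drops to a single bond, C2-C6 rises to a double bond, and N8-C2 drops to a single bond.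

Both reaction energies are differences between the reactant and the product, each at its lowest located minimum, product side less reactant side; in this class one molecule becomes another; the level is B3LYP-D3(BJ)/def2-SVP in the gas phase, for geometries and harmonic frequencies too; free energies are for ideal gases at 298.15 K, each species at 1 atm. This step has an electronic reaction energy of 4.7 kcal/mol; in free energy it stands at 5.8 kcal/mol: a correction of +1.1 kcal/mol. By itself the entropy term is +0.6 kcal/mol: no molecule is gained or lost, so little free motion is traded for vibration or back; zero-point energy and thermal enthalpy make up the other +0.5 kcal/mol of the correction. Whatever the class, over 14,077 computed steps in which one molecule becomes another, the largest with 26 non-hydrogen atoms, the median correction is 0.0 kcal/mol, four in five from -1.7 kcal/mol to +2.8 kcal/mol; without a class to go by, the estimate is the electronic reaction energy itself, give or take 2.8 kcal/mol. In this one class 66 steps are counted: median correction +1.4 kcal/mol, four fifths of them between +0.3 kcal/mol and +2.5 kcal/mol; the step told here stands inside that range. Knowing the class sharpens the estimate: add 1.4 kcal/mol to the electronic reaction energy of a further step to reach the one in free energy, margin 1.1 kcal/mol (how far that range reaches from its median); the margins told here describe the correction's spread, not the reaction energy's accuracy. Worked on this step, the rule by the count of molecules keeps 4.7 kcal/mol; computed: 5.8 kcal/mol; 1.1 kcal/mol apart, inside the count's margin of 2.8 kcal/mol. By the class's rule the estimate is 4.7 kcal/mol plus 1.4 kcal/mol, or 6.1 kcal/mol: a gap of 0.3 kcal/mol to the computed 5.8 kcal/mol, inside that rule's margin of 1.1 kcal/mol; on this step the class's rule is the closer of the two.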